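I begin with what the forecaster could see. It could see the structures and the bonds that change. It could see no number of the calculation. I read the same drawing: `CCOC(=O)c1cnc2c(cccc2c1N1CCN([c:3]2c(cc[cH:1][cH:6]2)SC)CC1)OC.[CH3:8]>>c1cc(c2c(c(c(cn2)C(=O)OCC)N2CCN([C:3]3C(SC)=CC=[CH:1][C@@H:6]3[CH3:8])CC2)c1)OC`

The step is an addition of a small carbon radical to a ring carbon of a six-membered aromatic ring.

I commit to the structures. The attacked ring holds six carbons. C3 carries a nitrogen of the piperazine ring. C6 bears a hydrogen and lies between C3 and C1. The methyl radical brings C8. C6-C8 is the new bond. C3-C6 drops to a single bond, and so does C6-C1.

Now I follow the forecaster. It reasoned that the step should be exothermic with an early transition state. It expected polar effects to be small. For the barrier, the forecaster reasoned from the parent benzene ring. It reasoned that donor substitution should lower that parent value. It expected spin on C3 next to the nitrogen to lower it as well. The forecaster expected dispersion attraction to this large molecule to lower the energy further. It judged that the amine next to C6 should offset part of that gain.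

The forming bond came next. The forecaster expected the early transition state to keep that bond long. It thought that C6 should only begin to pyramidalise. It reasoned from the forming distances that it thought typical of additions like this one.

I take the barrier, then the ring bonds, then the new bond. I turn to the calculation: gas-phase electronic energy is meant, measured from the separate molecules. Behind the coordinates and energies stands OrbMol v2, a neural network potential.

How high is the climb? The calculation arrives at a barrier of 10.3 kcal/mol. The blind forecast of 7.0 kcal/mol for the barrier lies 3.3 kcal/mol under the calculated value. The barrier is that of a single starting conformer.

I note the energy of the whole step too. The two sides stand apart by a reaction energy that comes to -16.7 kcal/mol between the separate, relaxed molecules of the two sides.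

Now the ring around the attacked carbon. I write down C3-C6 measuring 1.39 Å in the path's first minimum and C6-C1 measuring 1.39 Å at the start of the path. Next stand C3-C6 measuring 1.42 Å in the transition structure and C6-C1 measuring 1.42 Å in the transition structure. Then come C3-C6 measuring 1.50 Å at the product end of the path and C6-C1 measuring 1.49 Å at the path's product end.

The new bond is what remains. Its final value is C6-C8 measuring 1.54 Å in the path's last minimum. The decisive entry is C6-C8 measuring 2.17 Å in the transition structure. The guess of 2.28 Å for C6-C8 is 0.11 Å longer than the calculated value. The potential approximates ωB97M-V/def2-TZVPD. A correction fitted to DFT on related steps raised the energy of the separated reactants by four tenths of a kcal/mol.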